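In `O/C=[C:9](/O)[C:1]1([NH2:2])C[CH2:8]1` the carbon C1 belongs to a cyclopropane ring and bears two groups outside it: the amino nitrogen N2 and the alkene carbon C9. C9 itself carries a hydroxyl group and is doubly bonded to a carbon with a second hydroxyl group. C8 is one of the two ring methylene carbons next to C1.

What has to change to reach `O/C=[C:9](/O)[CH2:8]C[C-:1]=[NH2+:2]`? In the product C9 is attached to C8. The bond C8-C9 forms, C1-C9 breaks, and C1-C8 breaks, which opens the three-membered ring of the reactant. The enediol unit has moved from C1 to its neighbour. C1 is left with the other methylene carbon and with N2, and C1-N2, drawn single in the reactant, rises to a double bond in the drawn product, with a formal negative charge on C1 and a formal positive charge on N2.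

How are the reacting atoms arranged at the saddle point? C1, C8 and C9 form a three-membered ring there, and the changing bond C1-N2 lies outside that ring.

How high is the barrier of this step, and how does the number depend on the level at which it is evaluated? A convention is needed before any energy: the level is B3LYP-D3(BJ)/def2-SVP in the gas phase and the energies are given in electronic energy, unless something else is named; a barrier is counted from the minimum at the reactant end of the path. The saddle point and the minima on both sides were optimised at that level, and every other level is a single point on those structures.

What is the climb at each level? According to the calculation, the barrier in electronic energy above the minimum at the reactant end of the path in the gas phase, always with the saddle point and the minima on both sides as optimised at B3LYP-D3(BJ)/def2-SVP, comes to 60.4 kcal/mol at B3LYP-D3(BJ)/def2-SVP, 60.5 kcal/mol at B3LYP/def2-SVP, 62.8 kcal/mol at M06-2X/def2-TZVP and 62.6 kcal/mol at ωB97M-V/def2-TZVP.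

What does the step cost from one end of the path to the other? The geometry's own level yields a reaction energy of 18.2 kcal/mol in electronic energy between the minima at the two ends of the path at B3LYP-D3(BJ)/def2-SVP in the gas phase. With the dispersion term left out comes a reaction energy of 17.2 kcal/mol in electronic energy between the minima at the two ends of the path at B3LYP/def2-SVP//B3LYP-D3(BJ)/def2-SVP in the gas phase. The third level has a reaction energy of 22.0 kcal/mol in electronic energy between the minima at the two ends of the path at M06-2X/def2-TZVP//B3LYP-D3(BJ)/def2-SVP in the gas phase. The fourth level has a reaction energy of 18.9 kcal/mol in electronic energy between the minima at the two ends of the path at ωB97M-V/def2-TZVP//B3LYP-D3(BJ)/def2-SVP in the gas phase.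

How does each barrier stand against that of the geometry's own level? Taking the levels in the same order, in electronic energy in the gas phase, the change from B3LYP-D3(BJ)/def2-SVP to B3LYP/def2-SVP//B3LYP-D3(BJ)/def2-SVP moves the barrier, counted from the minimum at the reactant end of the path, by 0.2 kcal/mol, which counts as about the same. For the next level, in electronic energy in the gas phase, the change from B3LYP-D3(BJ)/def2-SVP to M06-2X/def2-TZVP//B3LYP-D3(BJ)/def2-SVP raises the barrier, counted from the minimum at the reactant end of the path, by 2.4 kcal/mol. Finally, in electronic energy in the gas phase, the change from B3LYP-D3(BJ)/def2-SVP to ωB97M-V/def2-TZVP//B3LYP-D3(BJ)/def2-SVP raises the barrier, counted from the minimum at the reactant end of the path, by 2.2 kcal/mol.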